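`C[C:4](=O)[O:9]/[CH:3]=[N:2]/C(F)(F)F`

An acetyl group on O9 and a trifluoromethyl group on N2 stand out in the drawing, and O9 and N2 share one carbon, C3, which carries a single hydrogen: `C[C:4](=O)[O:9]/[CH:3]=[N:2]/C(F)(F)F>>C[C:4](=O)[N:2](C(F)(F)F)[CH:3]=[O:9]`. The step drawn here, read from left to right, is a Mumm rearrangement. On the left sits one open-chain molecule. C3 is doubly bonded to N2 and singly bonded to O9. O9 links C3 to the carbonyl carbon C4, which bears a methyl group and its own carbonyl oxygen. N2 has two neighbours, C3 and the carbon of the trifluoromethyl group. The path from C4 to N2 runs through O9 and C3. In the step, the new bond N2-C4 forms and O9-C4 breaks, handing the acetyl group from oxygen to nitrogen. C3-N2 drops to a single bond, and C3-O9 rises to a double bond. The product has N2 bearing three carbon groups: acetyl, formyl and trifluoromethyl. In this class one molecule passes through the saddle point; level, geometries and harmonic frequencies: B3LYP-D3(BJ)/def2-SVP, gas phase; both barriers count from the reactant at its lowest located minimum. The zero-point energy is the vibrational energy left at absolute zero; the saddle point's share less the starting point's is added to the electronic barrier. This step has an electronic barrier of 19.6 kcal/mol; with zero-point energy it stands at 18.6 kcal/mol: a correction of -1.0 kcal/mol. Four in five of 155 counted steps of the class show a correction from -1.1 kcal/mol to -0.6 kcal/mol, median -0.8 kcal/mol; this step's correction lies inside that range. Expect a further step's barrier with zero-point energy to be its electronic barrier less 0.8 kcal/mol, with a margin of 0.3 kcal/mol, as in at least four of five counted steps of the class. 19.6 kcal/mol less 0.8 kcal/mol leaves 18.8 kcal/mol; computed: 18.6 kcal/mol; the gap, 0.2 kcal/mol, lies inside the margin.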